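`C[S:2][O:9][C:4]1([C:3]#[C:1]c2ccc(C#N)cc2)CCC1`

Start with what sits on the reacting atoms. C4 is a member of a four-membered carbocycle, and outside that ring it carries O9 and the alkyne carbon C3. O9 is bonded to S2, and S2 bears a methyl group. At the other end of the alkyne, C1 bears a benzene ring with a cyano group para to the alkyne.

What changes between the two sides? The step as drawn is `C[S:2][O:9][C:4]1([C:3]#[C:1]c2ccc(C#N)cc2)CCC1>>C[S@:2](=[O:9])[C:1](c1ccc(C#N)cc1)=[C:3]=[C:4]1CCC1`. A new bond C1-S2 forms and C4-O9 breaks. O9-S2 rises to a double bond, and so does C3-C4. C1-C3 is a triple bond on the left and a double bond on the right, and C1, C3 and C4 make up the allene of the product. As drawn, from left to right, this step is a [2,3]-sigmatropic rearrangement of a propargylic sulfenate to an allenyl sulfoxide.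

Where was the geometry found? The saddle point and the minima on both sides were optimised at B3LYP-D3(BJ)/def2-SVP, and at that saddle point the reacting atoms C1, C3, C4, O9 and S2 form a ring of five atoms. Every other level here is a single point on those geometries. Three questions stay open. How high is the barrier at each level? Where does the product lie against the reactant? How far does each single point stand from the geometry's own level?

Take the barrier. Here the level is B3LYP-D3(BJ)/def2-SVP in the gas phase, energies are told in electronic energy and a barrier is measured from the reactant at its lowest located minimum, save where something else is named. The optimisation level itself gives the step a 21.3 kcal/mol barrier at B3LYP-D3(BJ)/def2-SVP in the gas phase, in electronic energy, above the reactant at its lowest located minimum. The first single point yields a 27.6 kcal/mol barrier at M06-2X/6-31G(d)//B3LYP-D3(BJ)/def2-SVP in the gas phase, in electronic energy, above the reactant at its lowest located minimum. The second comes out with a 15.8 kcal/mol barrier at PBE0-D3(BJ)/def2-TZVP//B3LYP-D3(BJ)/def2-SVP in the gas phase, in electronic energy, above the reactant at its lowest located minimum. The third yields a 21.6 kcal/mol barrier at ωB97M-V/def2-TZVP//B3LYP-D3(BJ)/def2-SVP in the gas phase, in electronic energy, above the reactant at its lowest located minimum.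

Now the allenyl sulfoxide, and where it lies. The calculation assigns the step a 9.6 kcal/mol reaction energy at B3LYP-D3(BJ)/def2-SVP in the gas phase, in electronic energy, between the reactant and the product, each at its lowest located minimum. For the first single point the step has a 14.3 kcal/mol reaction energy at M06-2X/6-31G(d)//B3LYP-D3(BJ)/def2-SVP in the gas phase, in electronic energy, between the reactant and the product, each at its lowest located minimum. The second single point gives it a -3.5 kcal/mol reaction energy at PBE0-D3(BJ)/def2-TZVP//B3LYP-D3(BJ)/def2-SVP in the gas phase, in electronic energy, between the reactant and the product, each at its lowest located minimum. The third gives it a 2.4 kcal/mol reaction energy at ωB97M-V/def2-TZVP//B3LYP-D3(BJ)/def2-SVP in the gas phase, in electronic energy, between the reactant and the product, each at its lowest located minimum.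

How far, then, does each barrier stand from the one at the level of the geometry? Taking the single points in the same order, with B3LYP-D3(BJ)/def2-SVP as the reference, M06-2X/6-31G(d)//B3LYP-D3(BJ)/def2-SVP gives a barrier, counted from the reactant at its lowest located minimum, that is 6.3 kcal/mol higher, in electronic energy in the gas phase. For the second of them, with B3LYP-D3(BJ)/def2-SVP as the reference, PBE0-D3(BJ)/def2-TZVP//B3LYP-D3(BJ)/def2-SVP gives a barrier, counted from the reactant at its lowest located minimum, that is 5.5 kcal/mol lower, in electronic energy in the gas phase. For the third, with B3LYP-D3(BJ)/def2-SVP as the reference, ωB97M-V/def2-TZVP//B3LYP-D3(BJ)/def2-SVP moves the barrier, counted from the reactant at its lowest located minimum, by no more than 0.3 kcal/mol, in electronic energy in the gas phase: the two values count as about the same. By experiment this kind of rearrangement runs downhill, even where a calculation makes it uphill: in solution, propargylic sulfenates as a rule turn wholly into the allenyl sulfoxides.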